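`C[C@H]1CN[C@H:11]1[C:8]#[N:3]`
`C[C@H:12]1C[NH:7][C@H]1C#N`
`C1N[C@@H:11]([C:8]#[N:3])[C@H:12]1[CH3:2]`

Student: One small azetidine with a methyl and a cyano group is given four ways to rearrange; which bonds does each of them touch, and how high does each barrier come out?

Begin with the drawing of the reactant, `C[C@H]1CN[C@H]1C#N`. It is a four-membered ring holding one nitrogen. The ring carbon C11 sits next to that nitrogen and bears the cyano group, C8 and N3. Its neighbour C12 bears one hydrogen and the methyl group, whose carbon is C2. The ring nitrogen N7 bears one hydrogen.

Now the fork. In channel 4 the bond C11-C8 breaks and C11-N3 forms, giving the isocyanide `[C-:8]#[N+:3][C@@H:11]1NC[C@@H]1C`. In channel 1 the bond C12-H12 breaks and N7-H12 forms; the product `C[C-:12]1C[NH2+:7][C@H]1C#N` is drawn with a negative carbon and a positive nitrogen. In channel 3 the ring bond C12-C11 breaks, C2-H2a breaks and N3-H2a forms, and the open chain `[CH2:2]=[CH:12]CN[CH:11]=[C:8]=[NH:3]` results. In channel 2 the bonds C12-C11 and C2-H2b break while C12-H2b and C2-N3 form, which gives the seven-membered ring `C1=CNCCCN=1`.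

From the structures alone, the forecaster reasoned that channel 3 opens the small ring while a methyl hydrogen shifts to the cyano nitrogen in a well-organised cyclic arrangement, and it expected this barrier to be the smallest. The forecaster thought that the shift of channel 4 leaves the ring untouched and would be intrinsically costly, so it expected that channel to come second. For channel 1 the forecaster argued that separating charge without any solvent, with the cyano group too remote to help the carbanion, should put the barrier very high. Channel 2 was expected to be highest, because the forecaster judged that four bonds would have to change at once in an awkward geometry.

A word on conventions: unless something else is named, an energy here is an electronic energy at ωB97X-D3/def2-TZVP in the gas phase, and a barrier is counted from the reactant as the data set optimised it. The energies at ωB97X-D3/def2-TZVP are those of the data set of Grambow, Pattanaik and Green; the set checked for each saddle point that the motion of the imaginary mode fits the bonds that change and reports no path followed down from any of them; bond orders, charges and any energy named at B3LYP-D3(BJ)/def2-SVP are ours, on the data set's geometries. On the ranking: the blind forecast that the barriers would rise in the order channel 3, channel 4, channel 1 and channel 2 does not hold: in rising order of the barrier in electronic energy at ωB97X-D3/def2-TZVP in the gas phase (above the reactant as the data set optimised it): channel 4, 53.1 kcal/mol; channel 3, 61.1 kcal/mol; channel 1, 81.7 kcal/mol; channel 2, 94.2 kcal/mol.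

Next, look at each saddle point, keeping in mind that bond orders are Wiberg bond orders in the IAO basis and charges are IAO charges, at B3LYP-D3(BJ)/def2-SVP on the data set's geometries. Channel 4 shows lengths of 2.46 Å for C11-N3 and 2.37 Å for C11-C8 at the transition state of channel 4; at the transition state of channel 4, C11-C8 is further along than C11-N3. The cyano group there carries -0.32 e on C8 at the transition state of channel 4 and -0.37 e on N3. For channel 1 the optimised structure has lengths of 1.17 Å for N7-H12 and 1.65 Å for C12-H12 at the transition state of channel 1, and the transition state of channel 1 is late. That channel also has a reaction energy of 71.0 kcal/mol in electronic energy at ωB97X-D3/def2-TZVP in the gas phase (between the two sides as the data set optimised them) on channel 1. In channel 3 the reacting atoms form a ring of six atoms, with lengths of 1.27 Å for N3-H2a and 1.44 Å for C2-H2a and 2.19 Å for C12-C11 at the transition state of channel 3; C12-C11 and C2-H2a are about equally far along at the transition state of channel 3. Channel 2 also has a ring of six reacting atoms, with lengths of 1.28 Å for C12-H2b and 2.30 Å for C2-N3 and 1.39 Å for C2-H2b and 2.30 Å for C12-C11 at the transition state of channel 2. On its new carbon-nitrogen bond: at the transition state of channel 2, C2-N3 is less advanced than C12-C11.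

As for the verdict, only one in two of the levels tried names the same winner, and the level stands beside each statement that follows. Channel 4 has the smallest barrier of the channels told here. The gap to its nearest rival: the barrier in electronic energy at ωB97X-D3/def2-TZVP in the gas phase (above the reactant as the data set optimised it) of channel 4 lies 8.0 kcal/mol below that of channel 3.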